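`CO[c:4]1o[cH:1][cH:6][cH:3]1.COC(=O)OC[CH:9]=[O:5]`

Question: what does replacing the methoxy group on C4 of a furan by an acetamido group do to the barrier and to the transition state of its addition to an aldehyde?

The two furans are `CO[c:4]1o[cH:1][cH:6][cH:3]1` and `CC(=O)N[c:4]1o[cH:1][cH:6][cH:3]1`, and the aldehyde in both cases is `COC(=O)OC[CH:9]=[O:5]`. In both members the varied group sits directly on C4, one end of the new bond C4-O5, and the ring oxygen is bonded to C4 as well. C1, on the other side of the ring oxygen, carries only hydrogen. A methyl carbonate chain sits on the methylene next to C9. The reaction as drawn for the methoxy member is `CO[c:4]1o[cH:1][cH:6][cH:3]1.COC(=O)OC[CH:9]=[O:5]>>COC(=O)OC[C@H:9]1[C@@H:1]2O[C@@:4](OC)([CH:3]=[CH:6]2)[O:5]1`. Two bonds form, C1-C9 and C4-O5, while C9-O5 drops to a single bond and C6-C3 rises to a double bond.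

The forecaster pictured positive charge building at C4 and negative charge on O5. It reasoned that both groups would stabilise that charge. The forecaster thought the acetamido nitrogen would donate less into the ring. It argued that a twisted acetyl group would still let that nitrogen stabilise a cationic centre better than an ether oxygen. It argued too that the amide hydrogen could reach a carbonate oxygen or O5 during bond formation. The methoxy group would have no such hydrogen to offer. The forecaster concluded that the acetamido member would have the lower barrier and guessed the size of the gap.

Unless the sentence names something else, read every energy as electronic energy at ωB97M-V/def2-TZVP on geometries from B3LYP-D3(BJ)/def2-SVP in the gas phase and every barrier as measured from the separated molecules. On the direction of the effect, the blind forecast that the acetamido member would have the lower barrier does not hold: the barrier in electronic energy above the separated molecules at ωB97M-V/def2-TZVP//B3LYP-D3(BJ)/def2-SVP in the gas phase for the acetamido member, 14.6 kcal/mol, is higher than that for the methoxy member, 11.4 kcal/mol. The blind forecast of 1.5 kcal/mol for the gap by which the acetamido member would lie below the other, both barriers taken in electronic energy above the separated molecules at ωB97M-V/def2-TZVP//B3LYP-D3(BJ)/def2-SVP in the gas phase, came out 4.7 kcal/mol too large. Going from the methoxy member to the acetamido member, the barrier in electronic energy above the separated molecules at ωB97M-V/def2-TZVP//B3LYP-D3(BJ)/def2-SVP in the gas phase of the acetamido member lies 3.2 kcal/mol above that of the methoxy member.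

Now the transition states. The changed group stands on C4, and the bond to ask about next is C4-O5. By bond order is meant the Wiberg bond order in the IAO basis, at B3LYP-D3(BJ)/def2-SVP. In the optimised structures, C4-O5 at the transition state of the methoxy member, 2.19 Å, is longer than that bond at the transition state of the acetamido member, 2.13 Å. C4-O5 has made 26% of its change in bond order at the transition state of the methoxy member, and C4-O5 has made 31% of its change in bond order at the transition state of the acetamido member.

The other new bond is C1-C9. For this bond, the two members are about the same in the C1-C9 distance and the share of its change in bond order that C1-C9 has made, all at the transition state. The methoxy saddle point shows C1-C9 at 1.82 Å and C4-O5 at 2.19 Å at the transition state of the methoxy member. The acetamido saddle point shows C1-C9 at 1.80 Å and C4-O5 at 2.13 Å at the transition state of the acetamido member. Within each member, the two bonds compare as follows: at the transition state of the methoxy member, C4-O5 is less advanced than C1-C9, and at the transition state of the acetamido member, C1-C9 is further along than C4-O5. Along the path, the transition state is central in both members.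

The step ends at the bicyclic products `COC(=O)OC[C@@H]1O[C@]2(OC)C=C[C@H]1O2` and `COC(=O)OC[C@@H]1O[C@]2(NC(C)=O)C=C[C@H]1O2`. In the calculation, the reaction energy in electronic energy between the separate, relaxed molecules of the two sides at ωB97M-V/def2-TZVP//B3LYP-D3(BJ)/def2-SVP in the gas phase for the methoxy member, -8.9 kcal/mol, is lower than that for the acetamido member, -4.3 kcal/mol. The energies on the geometry level complete the comparison: the barrier in electronic energy above the separated molecules at B3LYP-D3(BJ)/def2-SVP in the gas phase for the acetamido member, 12.6 kcal/mol, is higher than that for the methoxy member, 8.4 kcal/mol.

Does the barrier go along with the C4-O5 distance at the transition state in this pair?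

In this pair the lower barrier in electronic energy above the separated molecules at ωB97M-V/def2-TZVP//B3LYP-D3(BJ)/def2-SVP in the gas phase goes with the longer C4-O5 distance at the transition state.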